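How high does the barrier stand when one aromatic ring turns past its neighbour? The case rests on a pair of drawings: `CCOC(=O)C1=C(C)N=C(C)/[C:5](=C(/O)OCC)[C@@H]1[c:3]1c(C)o[n:2][c:6]1-[c:4]1[cH:1]c(Cl)cc[c:7]1OC`, molecule A, and `C[O:13][c:17]1cc(F)c[cH:11][c:14]1-[c:12]1[c:15]([F:10])cnc(Nc2cc(F)cc(CN)c2)[n:16]1`, molecule B. Behind both energies and geometries stands a neural network potential named OrbMol v2. In both, the moving bond links a benzene ring with a methoxy group to a second aromatic ring. Each shows a rotation around the bond between two aromatic rings, by way of the flat form. The drawings part at that second ring, an isoxazole of five atoms in molecule A and a pyrimidine of six atoms in molecule B. The estimate begins with the atoms flanking each axis, for these are the atoms that must pass one another. Around C6-C4 of molecule A, C7 bears a methoxy group, C1 bears a hydrogen, C3 bears a branched alkyl carbon and N2 is bare. Of the four atoms beside the axis of molecule B, C15 bears a fluorine, N16 is bare, C17 bears a methoxy group and C11 bears a hydrogen. Each ring has a pair of edges, and a turn through the plane brings each edge of one ring past an edge of the other. Counting starts at the starting minimum, in gas-phase electronic energy. The calculation yields a climb of 11.9 kcal/mol to the saddle point for molecule A and a barrier of 5.2 kcal/mol for molecule B. One starting conformer of each molecule was followed. The second minimum of molecule A sits 1.2 kcal/mol above the first. At the transition state C3 of molecule A faces C1 and N2 faces C7. The twist of one ring against the other of molecule A reads 1° in the transition structure, against about 85° before the turn and about 85° after the turn. On the edge where C3 of molecule A faces C1, the closest contact at the saddle point is C5···H1 at 2.37 Å. The potential mimics ωB97M-V/def2-TZVPD. End minus start of molecule B is 0.0 kcal/mol, too little to call one the lower. At the transition state C17 of molecule B faces N16 and C11 faces C15. The twist of one ring against the other of molecule B is about 55° before the turn, 0° at the saddle point and about 55° after the turn. The dihedral angle C17-C14-C12-C15 of molecule B measures 180° at the transition state. Where C17 of molecule B passes N16, O13···N16 closes to 2.59 Å at the transition state. Where C11 of molecule B passes C15, H11···F10 closes to 1.99 Å at the saddle. C14-C12 of molecule B is 1.48 Å before the turn, 1.49 Å in the transition state and 1.48 Å after the turn. The angle C14-C12-N16 of molecule B keeps the value 119° from start to end. A single saddle point was located in each molecule, and others may exist. The methoxy edge is the shared feature of the pair, and the opposite edge carries the difference at the axis. Molecule A has the higher barrier, 6.7 kcal/mol above that of molecule B. Away from the axis, molecule A carries on C3 a six-membered ring with nitrogen and an ethyl ester, and molecule B carries on its pyrimidine, through a nitrogen link, a fluorinated benzene ring with an aminomethyl group. These are different molecules, so a gap in barrier need not come from the axis alone.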